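On the diazo ester `COC(=O)[CH:6]=[N+:5]=[N-:3]`, C6 bears a hydrogen and the ester group, and it is joined to N5, which in turn is joined to the terminal nitrogen N3. In `C1[CH:8]=[CH:7]1`, which is cyclopropene, C7 and C8 share the double bond. Each of them carries one hydrogen, and a methylene carbon links them in a three-membered ring. The ester group on C6 is therefore the one substituent that stands on a reacting atom, apart from hydrogen.

The drawn change is `COC(=O)[CH:6]=[N+:5]=[N-:3].C1[CH:8]=[CH:7]1>>COC(=O)[C@@H:6]1[N:5]=[N:3][C@@H:7]2C[C@H:8]12`. C6-C8 forms and N3-C7 forms. The atoms C6, N5, N3, C7 and C8 thereby close a five-membered ring, and this ring is fused to the three-membered ring of the former cyclopropene. C8-C7 drops to a single bond, and C6-N5 drops to a single bond. The ester group stays on C6, and the methylene carbon stays between C7 and C8. The product has three stereocentres, at C6, C7 and C8.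

Both paths make and change exactly these bonds, so the fork lies in the configuration alone. Path 1 ends in `COC(=O)[C@@H:6]1[N:5]=[N:3][C@@H:7]2C[C@@H:8]21` and path 2 in `COC(=O)[C@@H:6]1[N:5]=[N:3][C@H:7]2C[C@H:8]21`, two stereoisomers set apart by the configuration at C7 and C8 relative to C6. Each path runs through a transition state in which the ester carbonyl group is s-trans to the C6-N5 double bond, and the reacting atoms form a ring of five atoms.

From these structures alone, the forecaster reasoned that the paths would differ in where the ester group came to lie. The forecaster expected that on path 1 this group would sit on the same side of the new ring as the methylene carbon. The forecaster pictured the two hydrogens of that carbon projecting toward the ester group on this path. It reasoned that path 2 would avoid the contact. The forecaster argued that the methylene carbon would offer no attraction to make up for it. The forecaster expected that path 2 would have the lower barrier.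

Energies are given in electronic energy at ωB97M-V/def2-TZVP//B3LYP-D3(BJ)/def2-SVP in the gas phase, unless something else is named, and a barrier is counted from the separated molecules. The blind forecast that path 2 would have the lower barrier does not hold: the barrier in electronic energy above the separated molecules at ωB97M-V/def2-TZVP//B3LYP-D3(BJ)/def2-SVP in the gas phase on path 2, 12.4 kcal/mol, and that on path 1, 12.4 kcal/mol, are about the same.

Now the gap itself. The barrier in electronic energy above the separated molecules at ωB97M-V/def2-TZVP//B3LYP-D3(BJ)/def2-SVP in the gas phase of path 1 and that of path 2 lie 0.0 kcal/mol apart, which counts as about the same. As to a choice between the two, path 1 and path 2 lie too close to name a winner.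

Next come the two products. The reaction energy in electronic energy between the separate, relaxed molecules of the two sides at ωB97M-V/def2-TZVP//B3LYP-D3(BJ)/def2-SVP in the gas phase on path 2, -58.4 kcal/mol, and that on path 1, -57.7 kcal/mol, are about the same.

Turning to the transition states themselves, the bond orders are of Wiberg's kind, in the IAO basis, at B3LYP-D3(BJ)/def2-SVP. On the position along the reaction path, the transition state is early in both paths. The two saddle points can also be set side by side, bond by bond. The two paths are about the same in the mean share of their change in bond order that the two forming bonds have made, the share of its change in bond order that C6-C8 has made, the share of its change in bond order that N3-C7 has made and the synchronicity, all at the transition state.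

The level used for the geometries offers a second view of the two barriers. The barrier in electronic energy above the separated molecules at B3LYP-D3(BJ)/def2-SVP in the gas phase on path 2, 8.8 kcal/mol, and that on path 1, 8.2 kcal/mol, are about the same.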